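The forecaster saw two drawn reactants, the drawn product and the list of bonds that change; it saw no geometry, no energy and no orbital. The whole change reads `[CH:3]#[N+:5][NH-:9].C1CC1[CH:8]=[CH2:6]>>C1CC1[C@@H:8]1[CH:3]=[N:5][NH:9][CH2:6]1`. In the names used from here on, partner A is `[CH:3]#[N+:5][NH-:9]`, which bears C3, N5 and N9, and partner B is `[CH2:6]=[CH:8]C1CC1`, which bears C6 and C8. Partner A is a chain of three heavy atoms, with a formal positive charge on N5 and a formal negative charge on N9. Partner B is a terminal alkene whose inner carbon C8 bears a cyclopropyl ring, while C6 is a methylene end. The product is a ring of five atoms in which C3-C8 forms and N9-C6 forms. The reacting atoms make a ring of five atoms at the transition state.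

From these drawings the forecaster reasoned that a dipole of this kind would react readily with a plain alkene, so that the barrier should be small. The forecaster thought that the cyclopropyl group would change the alkene only slightly. It reasoned that turning two pi bonds into two sigma bonds should release much energy, and that the transition state should therefore come early, with both new bonds still long. The forecaster argued that the carbon end of the dipole would carry the larger orbital coefficient, so that C3-C8 should be the shorter of the two contacts. The nitrogen end was thought to bond more slowly, since the forecaster judged it more electronegative and less polarizable.

The optimised saddle point has a single imaginary frequency of 388i cm-1. Its carbon-carbon contact comes out as C3-C8 at 2.30 Å at the transition state; the forecast of 2.22 Å for C3-C8 is 0.08 Å shorter than the calculated value and counts as a hit. The second contact appears as N9-C6 at 2.40 Å. For this distance, the forecast of 2.45 Å for N9-C6 is 0.05 Å longer than the calculated value and counts as a hit. For reference, the finished ring holds C3-C8 at 1.52 Å at the product end of the path and N9-C6 at 1.47 Å.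

How far have the bonds come at the saddle point? A convention is needed here: the bond orders are of Wiberg's kind, in the IAO basis and the charges are IAO charges, at B3LYP-D3(BJ)/def2-SVP. On that scale C3-C8 has made 27% of its change in bond order at the transition state, and N9-C6 has made 24% of its change in bond order. Within the alkene the calculation finds a bond order of 1.66 for C8-C6, and within the dipole a bond order of 2.13 for C3-N5 and a bond order of 1.47 for N5-N9. On average the two forming bonds stand at 25% of their change in bond order. On the position of the saddle point along the path, the blind forecast that the transition state would be early holds: the transition state is early.

The energies remain, and their convention comes with them: barriers are counted from the separated molecules; unless something else is named they are given in electronic energy, in the gas phase, at ωB97M-V/def2-TZVP//B3LYP-D3(BJ)/def2-SVP. The ring closure carries a reaction energy of -66.4 kcal/mol in electronic energy between the separate, relaxed molecules of the two sides at ωB97M-V/def2-TZVP//B3LYP-D3(BJ)/def2-SVP in the gas phase. The functional of the geometry itself yields a barrier in electronic energy above the separated molecules at B3LYP-D3(BJ)/def2-SVP in the gas phase that comes to 6.8 kcal/mol. The reference treatment arrives at a barrier in electronic energy above the separated molecules at ωB97M-V/def2-TZVP//B3LYP-D3(BJ)/def2-SVP in the gas phase that comes to 9.8 kcal/mol. The blind forecast of 8.0 kcal/mol for the barrier in electronic energy above the separated molecules at ωB97M-V/def2-TZVP//B3LYP-D3(BJ)/def2-SVP in the gas phase lies 1.8 kcal/mol under the calculated value and counts as a hit.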